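`CC(C)(c1cccc(Cl)c1)[C:9]#[CH:7].C[S:4][OH:5]>>CC(C)(c1cccc(Cl)c1)[C:9](=[CH2:7])[S@@:4](C)=[O:5]`

`CC(C)(C(F)(F)F)[C:9]#[CH:7].C[S:4][OH:5]>>CC(C)(C(F)(F)F)[C:9](=[CH2:7])[S@@:4](C)=[O:5]`

The pair shown is made of two reactions of a single class: from left to right as drawn, a syn addition of a sulfenic acid to an alkyne over five centres, giving the vinyl sulfoxide each time.

Both the 3-chlorophenyl member and the trifluoromethyl member have the same sulfenic acid on the left-hand side: S4 carries a methyl group and O5, and O5 carries H5. Beside it stands a terminal alkyne, with C7 as the end carbon bearing its own hydrogen and C9 as the inner carbon, the two joined by a triple bond; C9 is bonded to a quaternary carbon that carries two methyl groups. The right-hand side of each reaction is one molecule. In it C7 is a methylene end, with the former H5 as its second hydrogen, and C9 carries S4, a stereocentre as drawn. Two bonds form, C7-H5 and C9-S4, and one breaks, O5-H5. C7-C9 is drawn triple on the left-hand side and double on the right-hand side, and the sulfur-oxygen bond is drawn single on the left-hand side and double on the right-hand side. The one group that is changed stands on the quaternary carbon. In the 3-chlorophenyl member it is a benzene ring joined through one ring carbon, with chlorine in the meta position to that carbon; in the trifluoromethyl member it is a carbon bearing three fluorines. On each side of each reaction the group stands on no atom whose bonds change and next to none: the quaternary carbon lies between it and C9.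

What is compared throughout is the electronic reaction energy at B3LYP-D3(BJ)/def2-SVP; the same structures, those optimised in the gas phase, are used in both media; one definition serves both members: right-hand side less left-hand side, taken between the separate, relaxed molecules of the two sides; two reaction energies within 1.0 kcal/mol of each other are too close to call; otherwise the more negative one is named as the lower.

In the gas phase, -27.6 kcal/mol is computed as the reaction energy of the 3-chlorophenyl member, -25.4 kcal/mol as that of the trifluoromethyl member; the two differ by 2.2 kcal/mol, with the 3-chlorophenyl member the lower.

The reaction energies in a conductor-like polarizable continuum model of toluene are -27.1 kcal/mol (the 3-chlorophenyl member) and -24.3 kcal/mol (the trifluoromethyl member); the difference comes to 2.8 kcal/mol, and the lower value belongs to the 3-chlorophenyl member.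

Run the trifluoromethyl member's reaction forwards and the 3-chlorophenyl member's backwards, on paper: the energy of that exchange is the trifluoromethyl member's reaction energy less the 3-chlorophenyl member's.

As the medium changes, the 3-chlorophenyl member's reaction energy shifts by +0.5 kcal/mol, the trifluoromethyl member's by +1.1 kcal/mol; the difference between the two changes by 0.6 kcal/mol, from +2.2 kcal/mol to +2.8 kcal/mol.

From 172 reactions of this class 217 pairs were formed and counted: the median shift of a reaction energy is 0.5 kcal/mol in size, the median change of a difference 0.3 kcal/mol; eight in ten differences change by 0.5 kcal/mol or less; of 144 pairs with a lower member in the gas phase, that member is still the lower in the conductor-like model of toluene in 137, the other one in none, and the call is too close in 7; that count includes this pair.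

Looking ahead to the next pair of this class, the difference in the conductor-like model of toluene can be put equal to the one in the gas phase, a rule that is off by 0.5 kcal/mol or less eight times out of ten; the ranking is kept in 137 of 144 ranked pairs; single reaction energies are shifted more, but less than twice as much: 0.5 kcal/mol against 0.3 kcal/mol in the median; the 0.5 kcal/mol reflects how the differences scatter, not how accurate the continuum model is.

In this pair the difference changes by 0.6 kcal/mol, outside the rule's 0.5 kcal/mol; the 3-chlorophenyl member stays the lower member, in the gas phase and in the conductor-like model of toluene.

How often such an estimate holds was counted on some computed cases of the class; for further cases it may hold less often.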